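I start where the forecaster started. The forecaster saw a flat five-membered ring, `C[c:1]1[n:8]o[c:6](N)[c:5]1C`, and asked what it would take to pinch it shut across the oxygen.

I read the drawing myself. C6 and N8 both sit next to the ring oxygen. C6 carries the amino group. C1 and C5 each carry a methyl group. In the product, `C[C:1]1=[C:5](C)[C@:6]2(N)O[N:8]12`, C6-N8 forms. That new bond cuts the old ring into two fused rings. One has three atoms: C6, the oxygen and N8. The other has four atoms: C1, C5, C6 and N8. No bond breaks as drawn.

Now the forecaster's line of thought. The forecaster reasoned that the starting ring would give up its special stabilization as the two small rings closed. It reasoned that the product should therefore lie high above the reactant. From that it expected a transition state that would look like the product, so a late one. The forecaster thought the amino group on C6 could not ease the closure. It thought the two methyl groups would be spectators. On that footing it expected a very costly climb. It also expected the closing contact at the saddle point to be past the midpoint toward its final value.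

I commit to the geometry next. The calculation gives a C6-N8 distance of 1.82 Å at the transition state, and at the far side it gives a C6-N8 distance of 1.46 Å at the product end of the path. The saddle point carries a single imaginary frequency of 594i cm-1.

How far has the bonding gone? A word on meaning before I go on: the charges are IAO charges and the bond orders are of Wiberg's kind, in the IAO basis, at B3LYP-D3(BJ)/def2-SVP. The calculation gives C6-N8 with a bond order of 0.42 at the transition state, and C6-N8 stands at 40% of its change in bond order. Around the four-membered ring it gives C1-C5 with a bond order of 1.67, C1-N8 with a bond order of 1.10 and C6-C5 with a bond order of 0.94. As for the course of the change, along the path the bonds change in one stage.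

I look at the charges on the two atoms that meet. For the carbon the calculation gives a charge of 0.30 e on C6 at the reactant end of the path and then a charge of 0.46 e on C6 at the transition state. For the nitrogen it gives a charge of -0.18 e on N8 at the reactant end of the path and then a charge of -0.33 e on N8 at the transition state.

Now the energies. The convention comes in here: unless something else is named, an energy here is an electronic energy at ωB97M-V/def2-TZVP on geometries from B3LYP-D3(BJ)/def2-SVP in the gas phase, and a barrier is counted from the minimum at the reactant end of the path. The calculation gives a 76.2 kcal/mol barrier in electronic energy above the minimum at the reactant end of the path at ωB97M-V/def2-TZVP//B3LYP-D3(BJ)/def2-SVP in the gas phase. Across the methods, on this one geometry the barrier in electronic energy above the minimum at the reactant end of the path in the gas phase comes to 79.3 kcal/mol at B3LYP-D3(BJ)/def2-SVP, 77.7 kcal/mol at M06-2X/def2-TZVP and 76.2 kcal/mol at ωB97M-V/def2-TZVP. For the whole step the calculation gives a reaction energy of 63.8 kcal/mol in electronic energy between the minima at the two ends of the path at ωB97M-V/def2-TZVP//B3LYP-D3(BJ)/def2-SVP in the gas phase.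

I go through the guesses one at a time. On the closing contact: the blind forecast of 1.82 Å for C6-N8 at the transition state came out exactly right, which counts as a hit. On the place of the saddle point along the path: the blind forecast that the transition state would be late does not hold: the saddle point is central. On the height of the climb: the blind forecast of 58.0 kcal/mol for the barrier in electronic energy above the minimum at the reactant end of the path at ωB97M-V/def2-TZVP//B3LYP-D3(BJ)/def2-SVP in the gas phase came out 18.2 kcal/mol too low.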